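Student: Which bonds change when these two molecules join, and how high is the climb?

Tutor: Look at the drawn structures before anything else. One reactant is `N[C:8](=O)[O:9]O`. Its carbon C8 carries an amino group, a doubly bonded oxygen and O9, and O9 in turn carries a hydroxy group. The other reactant is `N[C:5](O)=[O:6]`. Here C5 carries an amino group, a hydroxy group and the doubly bonded oxygen O6. The product is `N[C@:5](O)([O:6][C:8](N)=O)[O:9]O`, one molecule in which C5 has four single bonds.

Set reactants and product side by side. O9-C5 forms and C8-O6 forms, while C8-O9 breaks. C5-O6 drops to a single bond. No hydrogen changes its place. The reacting atoms C8, O9, C5 and O6 form a ring of four atoms at the transition state.

What would one expect from the structures alone? The forecaster reasoned that both carbons are poor electrophiles, since each is stabilised by donation from its amino group and its oxygen. It reasoned that O6 would be a weak nucleophile and that the four-membered ring would be costly, so the barrier should be high. The forecaster thought that contacts among the polar groups would take something off that height. For C8-O6 the forecaster argued that acyl transfer should be associative, so this bond should be fairly well formed at the saddle point. For C8-O9 it reasoned that the amino group could support an acylium-like carbon, and that O9 would have to reach across to C5, so this bond should be stretched a good deal. The forecaster concluded that the breaking of C8-O9 would be further along than the forming of C8-O6.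

The saddle point and the energies are the RGD1 data set's: electronic energies at B3LYP-D3/TZVP in the gas phase, each side as the set optimised it, each molecule on its own. The set assigned the saddle point to this reaction with a trained classifier and reports no path followed from it at a DFT level. Bond orders (Wiberg, IAO basis) and IAO charges are ours, at B3LYP-D3(BJ)/def2-SVP on the set's geometries.

The optimised saddle point has O9-C5 at 2.13 Å and C8-O6 at 1.54 Å and C8-O9 at 1.89 Å at the transition state. On the new bond at C8, the forecast of 1.60 Å for C8-O6 was 0.06 Å too long, which counts as a hit. The forecast of 1.85 Å for C8-O9 was 0.04 Å too short, which counts as a hit. How far has each bond come? In bond-order terms, C8-O6 has made 68% of its change in bond order, and C8-O9 has made 63% of its change in bond order. For these two bonds set against each other, the blind forecast that C8-O9 would be further along than C8-O6 at the transition state stays open: the calculation does not settle it. The other forming bond of the ring is O9-C5: O9-C5 has made 23% of its change in bond order at the transition state, and C8-O6 is further along than O9-C5 at the transition state. Where does that place the saddle point between the two sides? This is a central transition state.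

Now the energies. The calculation finds a 36.3 kcal/mol barrier above the separate reactants. Regarding that height, the blind forecast of 45.0 kcal/mol for the barrier was 8.7 kcal/mol too high. Comparing the two sides yields a reaction energy of 3.2 kcal/mol. The way back has a reverse barrier above the product that comes to 33.0 kcal/mol. A second calculation, at the more reliable ωB97M-V/def2-TZVP//B3LYP-D3(BJ)/def2-SVP and with each molecule at its lowest located minimum, gives this step a forward barrier of 45.5 kcal/mol.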